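How far along its path does the saddle point of this step lie, and does this step go with the others of its kind?

Let us read the drawing patiently, starting with what sits at each reacting atom: `[CH:1]#[N+:2][NH-:4].C[C:6]([N+](=O)[O-])=[CH2:3]>>C[C@@:6]1([N+](=O)[O-])[NH:4][N:2]=[CH:1][CH2:3]1`. In the three-atom partner, C1 carries one hydrogen beside its triple bond to N2. N2 is the middle atom, with a formal positive charge and no hydrogen. N4 is the other end; it carries one hydrogen and a formal negative charge. So this partner bears no substituent at either end: hydrogen is all that stands on C1 and on N4. The other partner is where the groups are. C3 is a methylene end with two hydrogens. C6, joined to C3 by the double bond, carries a methyl group and a nitro group and has no hydrogen. The nitrogen of the nitro group is bonded straight to C6, and both groups stand one bond away from C3.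

The step drawn here, read from left to right, is a 1,3-dipolar cycloaddition of a nitrile imine to an alkene.

Now follow the atoms across the arrow. Two bonds form. The new bond C1-C3 joins the carbon end of the three-atom partner to the methylene end. The new bond N4-C6 joins the nitrogen end to the carbon that bears the methyl and nitro groups. C3-C6 drops to a single bond. C1-N2, a triple bond on the left, is drawn as a double bond on the right. N2 and N4 stay joined, and their formal charges are gone in the product, while the nitro group is drawn the same on both sides. No bond is drawn as breaking.

Walk round the product and you pass C1, N2, N4, C6 and C3, then return to C1: a ring of five atoms. C1 keeps its one hydrogen, N4 keeps its hydrogen, and C3 is now a ring methylene between C1 and C6. C6 has four different neighbours, the methyl group, the nitro group, N4 and C3, and the product is drawn with one configuration there.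

Between the two ends lies the saddle point, where the reacting atoms form a ring of five atoms. The two forming bonds, C1-C3 and N4-C6, are the ones to look at there.

Energies are electronic, at B3LYP-D3(BJ)/def2-SVP in the gas phase, counted from the complex of the two partners; how far a bond has come means the share made of its change in Wiberg bond order between the path's two ends. The step has a barrier of 6.5 kcal/mol and a reaction energy of -60.7 kcal/mol. At the saddle point C1-C3 measures 2.22 Å (bond order 0.30) and N4-C6 measures 2.53 Å (bond order 0.16). At the saddle point the two forming bonds have come 22% of their way on the mean; its class, 273 steps computed alike, has a median of 23%, with eight of ten from 19% to 26%: this step lies inside that span. Of these steps the half with a reaction energy of -56.0 kcal/mol or under has its saddle points at a median of 22%, the other half at 25%: in this class the bonds have come less far at the saddle points of the more downhill steps; this step is of the more downhill half. Three classes, computed alike and ordered by their median reaction energies, each with that median and, behind it, the median of how far the bonds have come at its saddle points: this step's class, 273 steps: -56.0 kcal/mol, 23%; a 1,3-dipolar cycloaddition of an azide to an alkene, 434 steps: -21.0 kcal/mol, 35%; a loss of dinitrogen from a 2,5-disubstituted tetrazole to a nitrile imine, 74 steps: +20.4 kcal/mol, 68%. On a next step of this step's class allow for 4 points to either side of the class's median: eight of ten or more of its steps lie within that; less far the more downhill that next step is.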